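Here is all we have on the board: `C[CH2:7]O.C=[CH:1][NH:6]N>>C=[CH:1][CH:7](C)O.N[NH2:6]`. The forecaster pictured a four-center exchange in which a hydrogen would migrate across a small ring while a heavy-atom bond would be swapped. Partner A is `C[CH2:7]O`, which bears C7 and H7, and partner B is `C=[CH:1][NH:6]N`, which bears C1 and N6. Reading the drawing, we find C7 carrying a methyl group and the hydroxyl group, and we find C1 double-bonded to a methylene end and joined to N6, which carries the terminal amino nitrogen. The C7-H7 bond and the N6-C1 bond break, while C7-C1 and H7-N6 form. The reacting atoms C7, H7, N6 and C1 form a ring of four atoms in the transition state.

Let us follow the argument from the drawing alone, with every number still off the board. The forecaster reasoned that an exchange of two sigma bonds through a four-center ring would be electronically very unfavorable. It reasoned that no cyclic array of orbitals could be aligned well. The hydroxyl group should weaken the carbon-hydrogen bond at C7 slightly, and the terminal amino nitrogen should make N6 a reasonable proton acceptor. The forecaster judged that neither group could lower a barrier of this type by much. The forecaster argued that the vinylic carbon-nitrogen bond would be strong, and that C1 would not be an electrophilic center. The forecaster assumed that the bonds exchanged would be of comparable strength. The step should then be close to thermoneutral, and the transition state should lie about midway. The forecaster guessed a value for the barrier to match such an unfavorable exchange. It guessed a distance for the forming C7-C1 contact. It guessed a distance for H7-N6 too, with the hydrogen expected well on its way to N6. The forecaster concluded that the transition state would be central.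

Now we turn to the calculation, and we begin with the geometry at the top of the path. The calculation locates a structure with a single imaginary frequency of 417i cm-1. Take the new carbon-carbon bond, which ends up as C7-C1 measuring 1.50 Å at the product end of the path. The optimised structure has C7-C1 measuring 2.42 Å at the transition state, and the forecast of 2.15 Å for C7-C1 is 0.27 Å shorter than the calculated value.

On the other side of the ring we have the new nitrogen-hydrogen bond, which ends up as H7-N6 measuring 1.02 Å at the product end of the path. The computed geometry has H7-N6 measuring 1.05 Å at the transition state. The forecast of 1.35 Å for H7-N6 is 0.30 Å longer than the calculated value.

The two bonds that break start out as C7-H7 measuring 1.10 Å at the reactant end of the path and N6-C1 measuring 1.38 Å. Beside these we write C7-H7 measuring 2.11 Å at the transition state and N6-C1 measuring 1.49 Å.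

How far has each bond come? By bond order is meant the Wiberg bond order in the IAO basis, by charge the IAO charge, at B3LYP-D3(BJ)/def2-SVP. C7-H7 has made 92% of its change in bond order at the transition state, and H7-N6 has made 83% of its change in bond order. On the heavy-atom side, C7-C1 has made 25% of its change in bond order, and N6-C1 has made 22% of its change in bond order. The four forming and breaking bonds have made 56% of their change in bond order on average. The blind forecast that the transition state would be central holds: this is a central transition state.

We can add the remaining features of the path. The path has a single stage. As for the sequence, along the path C7-H7 and H7-N6 change together, and along the path C7-C1 changes before N6-C1. C7-H7 makes up 89% of the stretching of the four forming and breaking bonds in the imaginary mode. Charge moves between the molecules as well: partner B has given up 0.19 e of charge at the transition state, and partner A has taken up 0.19 e of charge at the transition state.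

That leaves the cost of the step. Before any energy goes on the board, a word on how we count: barriers are counted from the complex of the two partners; unless something else is named they are given in electronic energy, in the gas phase, at ωB97M-V/def2-TZVP//B3LYP-D3(BJ)/def2-SVP. We split the cost by partner. The electronic distortion energy of partner B at B3LYP-D3(BJ)/def2-SVP in the gas phase, 19.9 kcal/mol, is smaller than that of partner A, 99.1 kcal/mol. The 99.1 kcal/mol of electronic energy to distort partner A, the 19.9 kcal/mol of electronic energy to distort partner B and the electronic interaction energy of -40.9 kcal/mol between them add up to the barrier of 78.1 kcal/mol in electronic energy above the separated molecules at B3LYP-D3(BJ)/def2-SVP in the gas phase. For the step as a whole, the calculation has a reaction energy of 2.5 kcal/mol in electronic energy between the minima at the two ends of the path at ωB97M-V/def2-TZVP//B3LYP-D3(BJ)/def2-SVP in the gas phase. The final figure on our board is a barrier in electronic energy above the complex of the two partners at ωB97M-V/def2-TZVP//B3LYP-D3(BJ)/def2-SVP in the gas phase that comes to 89.3 kcal/mol. The blind forecast of 70.0 kcal/mol for the barrier in electronic energy above the complex of the two partners at ωB97M-V/def2-TZVP//B3LYP-D3(BJ)/def2-SVP in the gas phase lies 19.3 kcal/mol under the calculated value.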